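`Clc1ccc([C:3]#[N+:5][S-:4])cc1.CS[CH:1]=[CH2:7]`

Look at the board with me: a para-chlorophenyl ring sits on C3, N5 stands next to C3, and S4 ends the chain; on the other molecule a methylthio group sits on C1, and C7 is a bare methylene end. The step as drawn is `Clc1ccc([C:3]#[N+:5][S-:4])cc1.CS[CH:1]=[CH2:7]>>CS[C@@H:1]1[S:4][N:5]=[C:3](c2ccc(Cl)cc2)[CH2:7]1`. Which bonds have to change? C3-C7 and S4-C1 form, C7-C1 drops to a single bond, and C3-N5 drops to a double bond. The product ring has five atoms. The step drawn here, read from left to right, is a 1,3-dipolar cycloaddition of a nitrile sulfide to an alkene.

What might you forecast from the structures alone? The forecaster thought the dipole high in energy and weakly bound. It reasoned that the donor on the alkene and the acceptor on the dipole would give a good orbital match. The forecaster expected a low barrier from the separated molecules. It also expected a strongly negative reaction energy, since two new sigma bonds would replace a carbon-carbon pi bond and what it mistook for a weak sulfur-nitrogen pi component; as drawn, the pi bond that the dipole loses is a carbon-nitrogen one. The forecaster reasoned that the product's carbon-nitrogen double bond would be conjugated with the aryl ring, and it thought the weak sulfur-carbon bond would give back some of that gain.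

Now to the calculation. The level is ωB97M-V/def2-TZVP//B3LYP-D3(BJ)/def2-SVP in the gas phase and the energies are given in electronic energy, unless something else is named; a barrier is counted from the separated molecules.

How high is the climb? The calculation arrives at a barrier in electronic energy above the separated molecules at ωB97M-V/def2-TZVP//B3LYP-D3(BJ)/def2-SVP in the gas phase that comes to 7.2 kcal/mol. The blind forecast of 10.5 kcal/mol for the barrier in electronic energy above the separated molecules at ωB97M-V/def2-TZVP//B3LYP-D3(BJ)/def2-SVP in the gas phase came out 3.3 kcal/mol too high.

Now walk along the kinds of energy. The next rung carries a barrier in electronic energy with zero-point energy above the separated molecules at ωB97M-V/def2-TZVP//B3LYP-D3(BJ)/def2-SVP in the gas phase that comes to 8.3 kcal/mol. Then you meet a barrier in enthalpy above the separated molecules at ωB97M-V/def2-TZVP//B3LYP-D3(BJ)/def2-SVP in the gas phase that comes to 7.8 kcal/mol. What about free energy? The rung above that one holds a barrier in free energy (harmonic, 1 atm) above the separated molecules at ωB97M-V/def2-TZVP//B3LYP-D3(BJ)/def2-SVP in the gas phase that comes to 20.7 kcal/mol.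

Grimme's treatment of low modes gives each vibration an entropy between that of a harmonic oscillator and that of a free rotor, the softer the vibration the closer to the rotor, while zero-point energy and enthalpy stay harmonic. That treatment yields a barrier in free energy (low modes after Grimme, 1 atm) above the separated molecules at ωB97M-V/def2-TZVP//B3LYP-D3(BJ)/def2-SVP in the gas phase that comes to 21.3 kcal/mol. Move the standard state and you reach a barrier in free energy (low modes after Grimme, 1 M) above the separated molecules at ωB97M-V/def2-TZVP//B3LYP-D3(BJ)/def2-SVP in the gas phase that comes to 19.5 kcal/mol. Its harmonic partner is a barrier in free energy (harmonic, 1 M) above the separated molecules at ωB97M-V/def2-TZVP//B3LYP-D3(BJ)/def2-SVP in the gas phase that comes to 18.8 kcal/mol.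

From where do you count? Move the start and you find a barrier in electronic energy above the complex of the two partners at ωB97M-V/def2-TZVP//B3LYP-D3(BJ)/def2-SVP in the gas phase that comes to 15.3 kcal/mol. The same start also offers a barrier in free energy (low modes after Grimme, 1 M) above the complex of the two partners at ωB97M-V/def2-TZVP//B3LYP-D3(BJ)/def2-SVP in the gas phase that comes to 16.6 kcal/mol.

Where does the step lead? The path carries a reaction energy in electronic energy between the minima at the two ends of the path at ωB97M-V/def2-TZVP//B3LYP-D3(BJ)/def2-SVP in the gas phase that comes to -44.8 kcal/mol. The geometry level has a reaction energy in electronic energy between the minima at the two ends of the path at B3LYP-D3(BJ)/def2-SVP in the gas phase that comes to -35.0 kcal/mol. The two sides show a reaction energy in electronic energy between the separate, relaxed molecules of the two sides at ωB97M-V/def2-TZVP//B3LYP-D3(BJ)/def2-SVP in the gas phase that comes to -54.1 kcal/mol. The blind forecast of -45.0 kcal/mol for the reaction energy in electronic energy between the separate, relaxed molecules of the two sides at ωB97M-V/def2-TZVP//B3LYP-D3(BJ)/def2-SVP in the gas phase came out 9.1 kcal/mol too high.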